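Two bonds are at stake in `COC(C[S:6][O:7][CH2:2][C:1]#[CH:3])OC>>COC(C[S@:6]([CH:3]=[C:1]=[CH2:2])=[O:7])OC`: C3-S6 has to form and C2-O7 has to break. The step drawn here, read from left to right, is a [2,3]-sigmatropic rearrangement of a propargylic sulfenate to an allenyl sulfoxide.

Read the left side with me. S6 carries O7 on one hand and, on the other, a methylene carbon of a chain that ends in a carbon with two methoxy groups. O7 is joined to C2, a methylene carbon; C2 is joined to C1; and C1 carries a triple bond to C3, the terminal carbon with its one hydrogen. Now read the right side. S6 is bonded to C3 and holds O7 by a double bond, and the chain with the two methoxy groups stays on S6. C3, C1 and C2 form a row joined by two double bonds, with C2 as a methylene end. The drawing also changes the neighbours: C1-C2 rises to a double bond, O7-S6 rises to a double bond, and C3-C1 goes from triple on the left to double on the right. C3 and C2 are the two ends of the carbon unit, so the new bond to sulfur and the old bond to oxygen lie at opposite ends of it. At the transition state the reacting atoms form a ring of five atoms.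

Now to the path. What follows is electronic energy at B3LYP-D3(BJ)/def2-SVP in the gas phase wherever nothing else is named, with each barrier counted from the minimum at the reactant end of the path. Charges are IAO charges and bond orders are Wiberg bond orders in the IAO basis.

Put your finger on C3 and S6, then on C2 and O7. 3% into the stretch of the path in which the bonds change, the electronic energy at B3LYP-D3(BJ)/def2-SVP in the gas phase stands at 11.7 kcal/mol above the minimum at the reactant end of the path; C3-S6 is 2.82 Å long (bond order 0.05), C2-O7 is 1.48 Å long (0.88).

Where does the transition state lie? The transition state lies at 42% of the stretch of the path in which the bonds change. What do C3-S6 and C2-O7 look like at that place? 42% into the stretch of the path in which the bonds change, the electronic energy at B3LYP-D3(BJ)/def2-SVP in the gas phase stands at 21.7 kcal/mol above the minimum at the reactant end of the path; C3-S6 is 2.27 Å long (bond order 0.42), C2-O7 is 1.85 Å long (0.51). How high is the climb, then? The climb comes out as a 21.7 kcal/mol barrier in electronic energy above the minimum at the reactant end of the path at B3LYP-D3(BJ)/def2-SVP in the gas phase. Beside it stands a 22.2 kcal/mol barrier in electronic energy above the minimum at the reactant end of the path at ωB97M-V/def2-TZVP//B3LYP-D3(BJ)/def2-SVP in the gas phase.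

How far have the bond changes come at this place? Judged by how far the bond changes have come at the transition state, 49% on average (under 40% early, over 60% late), the transition state is central; the per cent of the stretch says where it lies on the way, which is another measure. Do C3-S6 and C2-O7 change one after the other, or do they move as a pair? Along the path C3-S6 and C2-O7 change together. Along the path the bonds change in one stage.

Go on along the path and look again at C3-S6 and C2-O7. 76% into the stretch of the path in which the bonds change, the electronic energy at B3LYP-D3(BJ)/def2-SVP in the gas phase stands at 13.7 kcal/mol above the minimum at the reactant end of the path; C3-S6 is 1.94 Å long (bond order 0.72), C2-O7 is 2.42 Å long (0.12). At 76% of that stretch the path is not yet at its end: the energy there lies 9.3 kcal/mol above the minimum at the product end of the path. The calculation gives a 4.4 kcal/mol reaction energy in electronic energy between the minima at the two ends of the path at B3LYP-D3(BJ)/def2-SVP in the gas phase. The def2-SVP basis is too small for the bonds of oxidised sulfur. This step's reaction energy is better taken from ωB97M-V/def2-TZVP, which on the same geometries gives -3.9 kcal/mol. In electronic energy the step is therefore downhill, not uphill.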